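Where on its path does the saddle point of this step lie, and how does it stand among the steps of its class?

That is a good question to take slowly, and the ring of atoms in which the bonds change is the place to begin; the reaction as drawn is `CC(=O)[C:7]#[N+:3][O-:2].COC[C:5]#[C:6]C>>COC[c:5]1[c:7](C(C)=O)[n:3][o:2][c:6]1C`. The step drawn here, read from left to right, is a 1,3-dipolar cycloaddition of a nitrile oxide to an alkyne. At the saddle point the reacting atoms form a ring of five, which runs C7, C5, C6, O2, N3 and back to C7. Let us go round it one partner at a time.

The nitrile oxide is `CC(=O)[C:7]#[N+:3][O-:2]`. Its C7 is joined to N3 by a triple bond, N3 carries the formal positive charge, and O2, bonded to N3, carries the formal negative charge. C7 also bears an acetyl group, which places a carbonyl carbon directly on the reacting carbon.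

The alkyne is `C[C:6]#[C:5]COC`. Its C5 and C6 are joined by a triple bond, and neither carries a hydrogen. C5 bears a methoxymethyl group, attached through the methylene carbon, and the ether oxygen of that group stands one atom away from that methylene carbon. C6 bears a methyl group.

Now read across the arrow. Two bonds form. The bond C7-C5 forms between the carbon of the nitrile oxide and the alkyne carbon that bears the methoxymethyl group. The bond O2-C6 forms between the oxygen of the nitrile oxide and the alkyne carbon that bears the methyl group. No bond breaks as drawn: C7-N3, N3-O2 and C5-C6 all remain in the structure on the right, each now a bond of a ring.

The product is `COC[c:5]1[c:7](C(C)=O)[n:3][o:2][c:6]1C`, an isoxazole, a five-membered ring made of C5, C7, N3, O2 and C6. Each group stays where it stood: the acetyl group on C7, the methoxymethyl group on C5 and the methyl group on C6, while N3 and O2 bear none.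

A bond's progress is the share made of its change in Wiberg bond order from end to end of the path; the energies, electronic, in the gas phase, at B3LYP-D3(BJ)/def2-SVP, count from the complex of the two partners. 16.0 kcal/mol is the barrier, -77.5 kcal/mol the reaction energy. The saddle point has C7-C5 at 2.28 Å (bond order 0.24) and O2-C6 at 2.47 Å (bond order 0.15). 16%: so far, on the mean, the two forming bonds have come at the saddle point; over 118 steps of the class, computed alike, the median is 18%, and the middle eight tenths run from 16% to 20%: this step lies at the lower edge of that span, within a point of its end. These steps split at their median reaction energy, -76.2 kcal/mol: the more downhill half has its saddle points at a median of 17%, the other half at 19%: in this class the bonds have come less far at the saddle points of the more downhill steps; this step is of the more downhill half. Its class beside two others computed alike, in the order of their median reaction energies; each gives that median and the median of how far the bonds have come at the saddle points: this step's own class, 118 steps: -76.2 kcal/mol, 18%; 53 steps of the kind a [2+2] cycloaddition of a ketene with an alkene to a cyclobutanone: -28.4 kcal/mol, 41%; 409 steps of the kind a retro-hetero-Diels-Alder loss of carbon dioxide from a 3,6-dihydro-2-pyranone to a diene: -0.4 kcal/mol, 53%. On a next step of this step's class allow for 2 points to either side of the class's median: eight of ten or more of its steps lie within that; less far the more downhill that next step is.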